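Note to self, bonds to make and break in the drawn step `c1(O)cc2c(c(c1)O)c(c(c(o2)-c1cc(O)c(c([c:4]1)OC[CH:6]=[CH2:7])OC)O[C@H]1[C@@H]([C@@H]([C@@H](OC(C)=O)[C@@H](O1)C)O)O)=O>>COc1c2[c:4](c(cc1O)-c1c(c(c3c(cc(O)cc3O)o1)=O)O[C@@H]1O[C@@H](C)[C@@H]([C@@H](O)[C@H]1O)OC(C)=O)[C@H:6]([CH2:7])CO2`: C6-C4 forms, no bond breaks, and C7-C6 turns into a single bond.

As drawn, the step is a closure of a five-membered ring by an aryl radical at an allyl group.

Now the neighbours. In the reactant C4 carries the radical. It is a carbon of the aryl ring, flanked by the carbon bearing the allyl ether oxygen and the carbon bearing the fused ring system, and that system holds an acetylated sugar through an oxygen. A methoxy group sits on the ring carbon next to the ether carbon. The tether from C4 to C6 runs through the ether carbon, the ether oxygen and a methylene. C6 is the inner alkene carbon, so C7 lies outside the new ring, as a methylene end with the unpaired electron in the product. In the product C6 is also a stereocentre.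

Open questions: how close are C6 and C4 at the transition state? And does C7-C6 there look like the double bond of the reactant or the single bond of the product?

The computation finds C6-C4 measuring 2.36 Å at the saddle, next to a C7-C6 distance of 1.34 Å at the saddle. Compare a C7-C6 distance of 1.32 Å at the path's reactant end, and then a C6-C4 distance of 1.53 Å in the path's last minimum beside C7-C6 measuring 1.49 Å at the product end.

Next, the energies: how high is the climb, and where does the step finish?

Behind both energies and geometries stands OrbMol v2, which is a neural network potential.

For the numbers below, the measure is gas-phase free energy (1 atm, 298 K, Grimme's treatment of low modes), from the reactant-side minimum.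

This step has a barrier of 3.2 kcal/mol. The path was followed from one starting conformer.

It comes with a -33.6 kcal/mol reaction energy from the first minimum to the last. The potential approximates ωB97M-V/def2-TZVPD.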